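`N[CH2:4][CH2:5][N:7]=[O:8]`

A primary amino group sits on C4 and a nitroso group, N7 double-bonded to O8, sits on C5, in the step `N[CH2:4][CH2:5][N:7]=[O:8]>>N[CH2:4][N+:7]([O-:8])=[CH2:5]`. The class of this step gathers steps that start from one molecule, drawn from a public data set and recomputed alike, in each of which, as here, a carbon-nitrogen bond forms, a carbon-carbon bond breaks, a carbon-nitrogen single bond becomes a double bond and a nitrogen-oxygen double bond becomes a single bond. Membership goes by the changing bonds and by which of them share an atom, not by what else the molecule bears; the largest member has 9 non-hydrogen atoms.

The starting molecule is an open chain of two carbons with a nitrogen at each end, and it holds no ring and no formal charge. C4 and C5 each carry two hydrogens, and N7 carries none. One molecule goes in and one comes out, an isomer of the starting molecule, with nothing added or lost. C5-C4 breaks, and C4 takes up a new bond to N7: C4-N7 forms. In the same step N7-O8 drops to a single bond and C5-N7 rises to a double bond. At the saddle point, three of the four labelled atoms form a ring and the other lies outside it. The product, `[CH2:5]=[N+:7]([O-:8])[CH2:4]N`, is a nitrone: N7 now bears C4, C5 and O8 and a formal positive charge, O8 bears a formal negative charge, C5 is a terminal methylene end, and C4 is a methylene bridge between the amino nitrogen and N7.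

Gas phase, electronic energies, barriers from the minimum at the reactant end of the path; the geometries come from B3LYP-D3(BJ)/def2-SVP. 42.6 kcal/mol at B3LYP-D3(BJ)/def2-SVP, 49.6 kcal/mol at ωB97M-V/def2-TZVP: this step's barrier moves by +7.0 kcal/mol between the two. Over 33 steps of the class, computed alike, that change has a median of +4.0 kcal/mol; its middle eight tenths run from +2.6 kcal/mol to +5.7 kcal/mol: this step lies over the upper end of that span. What carries over to a next step computed alike is the barrier at B3LYP-D3(BJ)/def2-SVP plus the class's median, with an allowance of 1.7 kcal/mol, as an estimate of the barrier at ωB97M-V/def2-TZVP: it held in eight of ten or more of these steps. If nothing is added, this step's barrier at B3LYP-D3(BJ)/def2-SVP is 7.0 kcal/mol off the one at ωB97M-V/def2-TZVP; once the median is added the distance is 3.0 kcal/mol (the sum: 46.6 kcal/mol): outside the allowance. This step is one of the 33 steps counted.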